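`COC(=O)CC[C:3](=[O:2])[CH2:7][SiH3:1]>>COC(=O)CC[C:3]([O:2][SiH3:1])=[CH2:7]`

`FC(F)(F)C[C:3](=[O:2])[CH2:7][SiH3:1]>>FC(F)(F)C[C:3]([O:2][SiH3:1])=[CH2:7]`

Taken from left to right as drawn, the one reaction is a 1,3-shift of a silyl group from carbon to oxygen and so is the other.

One change separates the left-hand side from the right-hand side in the (methoxycarbonyl)methyl member and in the trifluoromethyl member: the silyl group stands on C7 in the reactant and on O2 in the product. Each left-hand side is a ketone, with C3 doubly bonded to O2 and joined to C7, a methylene carbon that carries the silicon atom Si1. Each right-hand side is a silyl enol ether, in which O2 links C3 to Si1 and C7 is a terminal methylene end. The new bond on the right-hand side is Si1-O2, and Si1-C7 is lost. C3-O2 drops to a single bond, and C7-C3 rises to a double bond. The group changed from one member to the other is the (methoxycarbonyl)methyl group, which the trifluoromethyl group replaces. In each member and on each side, this group stands on a methylene carbon bonded to C3. That methylene carbon is next to an atom whose bonds change; the group itself is further off, separated from C3 by this one carbon.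

A difference of 1.0 kcal/mol or less is too close to call; above that, the lower reaction energy is the more negative or less positive one; neither the kind of energy nor the medium changes: each number is an electronic reaction energy in the gas phase; either member's reaction energy is a difference between the reactant and the product, each at its lowest located minimum: right-hand side less left-hand side; structures are not part of the comparison: reactants and products are those optimised at B3LYP-D3(BJ)/def2-SVP for both levels. At M06-2X/def2-TZVP the reaction energy of the (methoxycarbonyl)methyl member is -9.5 kcal/mol and that of the trifluoromethyl member -12.7 kcal/mol: a difference of 3.2 kcal/mol, and the trifluoromethyl member lies lower. The (methoxycarbonyl)methyl member's reaction energy at ωB97M-V/def2-TZVP amounts to -6.0 kcal/mol, the trifluoromethyl member's to -9.4 kcal/mol: the trifluoromethyl member is lower in reaction energy by 3.4 kcal/mol. On paper, the trifluoromethyl member's reaction forwards and the (methoxycarbonyl)methyl member's backwards add up to an exchange, whose energy is the trifluoromethyl member's reaction energy less the (methoxycarbonyl)methyl member's. Putting ωB97M-V/def2-TZVP in place of M06-2X/def2-TZVP shifts the (methoxycarbonyl)methyl member's reaction energy by +3.5 kcal/mol and the trifluoromethyl member's by +3.3 kcal/mol; the difference between the two changes by 0.2 kcal/mol, from -3.2 kcal/mol to -3.4 kcal/mol. The count for this class covers 196 pairs built from 185 reactions: a pair's difference changes by a median of 0.3 kcal/mol, against 3.0 kcal/mol for a reaction energy alone, both as sizes; in eight pairs out of ten the change is 0.6 kcal/mol or less; for the 144 pairs that can be ranked at M06-2X/def2-TZVP, the ranking at ωB97M-V/def2-TZVP is the same in 134, reversed in none and too close to call in 10; that count includes this pair. In the case of one more pair from this class, no correction is applied: the difference at M06-2X/def2-TZVP is taken over at ωB97M-V/def2-TZVP, and eight times out of ten that misses by 0.6 kcal/mol or less; of the 144 ranked pairs the ranking survives in 134; for a single reaction energy the median shift is 3.0 kcal/mol, two times the difference's 0.3 kcal/mol or more; the 0.6 kcal/mol reflects how the differences scatter, not how accurate either level is. This pair's own difference changes by 0.2 kcal/mol between the two settings, within the rule's 0.6 kcal/mol; the trifluoromethyl member stays the lower member, at M06-2X/def2-TZVP and at ωB97M-V/def2-TZVP.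

How often such an estimate holds was counted on some computed cases of the class; for further cases it may hold less often.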